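`C[S@:9]([CH2:3][CH3:1])=[N:7]S(=O)(=O)C(F)F`

The bonds H1-N7, H1-C1 and C3-S9 are the ones to be made or broken in `C[S@:9]([CH2:3][CH3:1])=[N:7]S(=O)(=O)C(F)F>>[CH2:1]=[CH2:3].C[S:9][NH:7]S(=O)(=O)C(F)F`: which of them is new on the product side, which are gone, and what stands on each side?

The step drawn here, read from left to right, is a syn elimination of a sulfilimine over five centres, the nitrogen taking the beta hydrogen, giving an alkene and a sulfenamide.

H1-N7 is the new bond on the product side; H1-C1 and C3-S9 are gone from it. The reactant `[CH3:1][CH2:3][S@@:9](C)=[N:7]S(=O)(=O)C(F)F` is a single molecule, the sulfilimine. Its sulfur, S9, carries a methyl group and an ethyl group, and the ethyl group is joined to S9 through C3, its methylene carbon. C1 is the terminal methyl carbon of that ethyl group and bears H1. N7 is doubly bonded to S9 and carries a difluoromethylsulfonyl group, which holds a second sulfur atom with two oxygen atoms, and a carbon with two fluorine atoms. S9 is drawn as a stereocentre.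

On the product side, the ethyl group has become ethene, `[CH2:1]=[CH2:3]`. Its two carbons, C1 and C3, have lost H1 and S9, and C1-C3 rises to a double bond. The other product is the sulfenamide `C[S:9][NH:7]S(=O)(=O)C(F)F`, in which N7 bears the former H1. In this molecule the sulfur-nitrogen bond is drawn single, and S9 has no stereo mark.

Geometries, harmonic frequencies and energies are all computed at B3LYP-D3(BJ)/def2-SVP in the gas phase; each reaction energy is the difference between the separate, relaxed molecules of the two sides: what the product side has, less what the reactant side has; throughout this class one molecule becomes two; 298.15 K, every species an ideal gas at 1 atm. The correction of this step is -14.4 kcal/mol: its reaction energy is 4.5 kcal/mol in electronic energy and -9.9 kcal/mol in free energy. By itself the entropy term is -12.2 kcal/mol: each of the two products has translation and rotation of its own, where the one reactant had a single share; the rest of the correction, -2.2 kcal/mol, is zero-point energy and thermal enthalpy. Across all classes, over 8,144 computed steps in which one molecule becomes two (none larger than 24 non-hydrogen atoms), the median of the corrections is -15.1 kcal/mol and four in five fall between -17.1 kcal/mol and -13.3 kcal/mol; so a step of no known class is estimated by its electronic reaction energy less 15.1 kcal/mol, with 2.0 kcal/mol as the margin. That margin comes from the steps counted, most of which lose a small molecule, and does not hold for every class: many steps that split a molecule take off about 18 kcal/mol. For the 39 steps counted in this class alone the correction has a median of -14.2 kcal/mol and spans -15.4 kcal/mol to -13.5 kcal/mol in four cases of five; this step's own correction lies inside that range. With the class known, take 14.2 kcal/mol off a further step's electronic reaction energy to get the one in free energy, with a margin of 1.2 kcal/mol, that range's farthest reach from its median; it is the correction's spread that the margin measures: how accurate the reaction energy is at this level is another matter. On this step, by the count of molecules alone, 4.5 kcal/mol less 15.1 kcal/mol gives -10.6 kcal/mol, 0.7 kcal/mol from the computed -9.9 kcal/mol: inside the count's margin of 2.0 kcal/mol. The class's rule yields 4.5 kcal/mol less 14.2 kcal/mol, that is -9.7 kcal/mol, and leaves 0.2 kcal/mol to the computed -9.9 kcal/mol: inside the class's margin of 1.2 kcal/mol; here the class's rule comes nearer.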